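`O=c1o[cH:9][c:1](C(F)(F)F)[cH:7][cH:6]1.CC(C)(C)[C:2]#[CH:5]>>CC(C)(C)[C:2]1=[CH:5][C@H:6]2C(=O)O[C@@H:9]1[C:1](C(F)(F)F)=[CH:7]2`

`O=c1o[cH:9][c:1](C(F)(F)F)[cH:7][cH:6]1.c1ccc([C:2]#[CH:5])nc1>>O=C1O[C@@H:9]2[C:1](C(F)(F)F)=[CH:7][C@H:6]1[CH:5]=[C:2]2c1ccccn1`

One class holds both reactions shown: taken from left to right as drawn, either one is a Diels-Alder reaction of a 2-pyrone with an alkyne.

Same in both: the left-hand side holds the pyrone, its ring running from the carbonyl carbon through the ring oxygen to C9, C1, C7 and C6, with the trifluoromethyl group on C1 and a hydrogen on each of C9, C7 and C6. Beside it stands a terminal alkyne, C2 triple-bonded to C5, with a hydrogen on C5. The right-hand side is one molecule, a bicyclic lactone, in which the carbonyl carbon and the ring oxygen form a bridge between C6 and C9. Two new bonds appear there, C6-C5 and C9-C2, and no bond between two atoms is gone. C5-C2 drops to a double bond. C1-C9 and C6-C7 each drop to a single bond. C7-C1 rises to a double bond.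

The one group that differs is the substituent on C2. In the tert-butyl member it is a tert-butyl group, joined through its quaternary carbon. In the 2-pyridyl member it is a pyridine ring, joined through the ring carbon next to the ring nitrogen. On the left-hand side this group sits directly on an atom whose bonds change: the alkyne carbon C2. On the right-hand side it sits on that same atom, now bonded to C9 by a new bond and to C5 by the double bond.

The reaction energies compared are electronic ones, for the gas phase; the structures of reactants and products were optimised once, at B3LYP-D3(BJ)/def2-SVP, and both levels use them; for both members the reaction energy is taken between the separate, relaxed molecules of the two sides, right-hand side less left-hand side; lower means more negative or less positive, and a lower member is named only where the two differ by more than 1.0 kcal/mol.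

At M06-2X/def2-TZVP, -36.3 kcal/mol is computed as the reaction energy of the tert-butyl member, -39.3 kcal/mol as that of the 2-pyridyl member; the 2-pyridyl member's reaction energy is the lower of the two, by 3.0 kcal/mol.

The reaction energies at ωB97M-V/def2-TZVP are -41.4 kcal/mol (the tert-butyl member) and -44.3 kcal/mol (the 2-pyridyl member); the difference comes to 2.9 kcal/mol, and the lower value belongs to the 2-pyridyl member.

The 2-pyridyl member's reaction energy less the tert-butyl member's equals the energy of an exchange on paper, in which the 2-pyridyl member's reaction runs forwards and the tert-butyl member's backwards.

From M06-2X/def2-TZVP to ωB97M-V/def2-TZVP, -5.1 kcal/mol is the shift of the tert-butyl member's reaction energy and -5.0 kcal/mol that of the 2-pyridyl member's; the difference was -3.0 kcal/mol and becomes -2.9 kcal/mol: a change of 0.1 kcal/mol.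

The count for this class covers 533 pairs built from 315 reactions: one reaction energy shifts by 4.8 kcal/mol and a pair's difference by 0.5 kcal/mol (median sizes); in eight pairs out of ten the difference changes by 0.8 kcal/mol at most; of 421 pairs with a lower member at M06-2X/def2-TZVP, that member is still the lower at ωB97M-V/def2-TZVP in 389, the other one in none, and the call is too close in 32; that count includes this pair.

For one more pair from the class, the difference at M06-2X/def2-TZVP is kept as the estimate at ωB97M-V/def2-TZVP, with 0.8 kcal/mol either way covering eight cases out of ten; the lower member stays the lower in 389 of 421 pairs that can be ranked; the 0.5 kcal/mol of a difference compares with 4.8 kcal/mol for a reaction energy on its own: at least double; whether either level is right in itself, these counts do not say.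

In this pair the difference changes by 0.1 kcal/mol, within the rule's 0.8 kcal/mol; and the 2-pyridyl member keeps the lower reaction energy from M06-2X/def2-TZVP to ωB97M-V/def2-TZVP.

How often such an estimate holds was counted on some computed cases of the class; for further cases it may hold less often.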